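Question: for the ring opening of `N[c+:4]1[n-:2][cH:7][n:1][o:3]1` to `N[C:4]([N:2]=[C:7]=[NH:1])=[O:3]`, follow the changing bonds along the reaction path, locate the transition state and give the barrier.

Answer. At the reactant end of the path all bonds stand as drawn. The reactant is a ring of five atoms: O3, C4, N2, C7 and N1. C4 carries an amino group outside the ring and a formal positive charge, N2 carries a formal negative charge, and C7 carries the hydrogen H7. In the product there is no ring. O3 is the oxygen of a carbonyl group on C4, the chain runs from C4 through N2 and C7 to N1, and the former H7 sits on N1.

Comparing the two drawings gives the list of changes. N1-O3 breaks, which opens the ring. C7-H7 breaks and N1-H7 forms, so the hydrogen moves from the carbon to the neighbouring nitrogen. In the same step C4-O3 and N2-C7 rise to double bonds.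

Three questions are open. Does the ring opening come at another place on the path than the hydrogen shift, and which of them comes where? Where on the path does the transition state lie? How high is the barrier?

Two conventions are needed: by bond order is meant the Wiberg bond order in the IAO basis, by charge the IAO charge; and energies are given in electronic energy at B3LYP-D3(BJ)/def2-SVP in the gas phase, unless something else is named, and a barrier is counted from the minimum at the reactant end of the path.

As for the sequence, along the path N1-O3 changes before N1-H7. The same question for the other bond to hydrogen has its own answer: along the path N1-O3 changes before C7-H7.

Now the top of the path. The things to look at there are the distance between N1 and O3 and the position of H7 between C7 and N1. The calculation finds that at 72% of the stretch of the path in which the bonds change the electronic energy at B3LYP-D3(BJ)/def2-SVP in the gas phase is 45.3 kcal/mol above the minimum at the reactant end of the path, with N1-H7 at 1.55 Å (bond order 0.23), C7-H7 at 1.19 Å (0.61), N1-O3 at 2.46 Å (0.21). This point is the saddle point itself: the transition state lies at 72% of the stretch of the path in which the bonds change.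

The height of that point is the answer to the third question. The calculation gives a barrier of 45.3 kcal/mol in electronic energy above the minimum at the reactant end of the path at B3LYP-D3(BJ)/def2-SVP in the gas phase. On the same geometries the second method gives a barrier of 48.1 kcal/mol in electronic energy above the minimum at the reactant end of the path at ωB97M-V/def2-TZVP//B3LYP-D3(BJ)/def2-SVP in the gas phase.

What remains is the product side of the saddle point. The thing to look at next is H7 again, namely its distances to C7 and to N1 near the end of the stretch, along with the gap between N1 and O3 in the opened chain. There the calculation finds that at 97% of the stretch of the path in which the bonds change the electronic energy at B3LYP-D3(BJ)/def2-SVP in the gas phase is 15.2 kcal/mol above the minimum at the reactant end of the path, with N1-H7 at 1.07 Å (bond order 0.79), C7-H7 at 1.59 Å (0.09), N1-O3 at 2.58 Å (0.03).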